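The step as drawn is `C[C:8]#[N+:5][O-:3].CS(=O)(=O)/[N:9]=[CH:6]/C>>CS(=O)(=O)[N:9]1[C:8](C)=[N:5][O:3][C@@H:6]1C`. On the left, C8 carries a methyl group and is joined by a triple bond to N5, which bears a formal positive charge. N5 in turn carries O3, which bears a formal negative charge. In the partner, N9 carries a methanesulfonyl group and is joined by a double bond to C6, which carries a methyl group and one hydrogen. Two bonds form, C8-N9 and O3-C6. N9-C6 drops to a single bond, and C8-N5 drops to a double bond. The product holds a five-membered ring, and the formal charges of the left-hand molecule are gone from it. As drawn, from left to right, this step is a 1,3-dipolar cycloaddition of a nitrile oxide to an imine.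

How high is the saddle point between these two ends? Is that height one number from one kind of energy to the next, and where does the count begin? A convention comes first: unless something else is named, an energy here is an electronic energy at ωB97M-V/def2-TZVP on geometries from B3LYP-D3(BJ)/def2-SVP in the gas phase and a barrier is counted from the separated molecules. On this footing the calculation finds a barrier of 7.3 kcal/mol at ωB97M-V/def2-TZVP//B3LYP-D3(BJ)/def2-SVP in the gas phase, in electronic energy, above the separated molecules.

The kinds of energy can now be taken in turn. Zero-point energy is the vibrational energy that a molecule keeps even in its lowest vibrational state. Adding this term, the saddle point stands at a barrier of 8.6 kcal/mol at ωB97M-V/def2-TZVP//B3LYP-D3(BJ)/def2-SVP in the gas phase, in electronic energy with zero-point energy, above the separated molecules. Enthalpy brings a barrier of 7.7 kcal/mol at ωB97M-V/def2-TZVP//B3LYP-D3(BJ)/def2-SVP in the gas phase, in enthalpy, above the separated molecules. The next entry is a barrier of 20.6 kcal/mol at ωB97M-V/def2-TZVP//B3LYP-D3(BJ)/def2-SVP in the gas phase, in free energy (harmonic, 1 atm), above the separated molecules. With the low modes treated after Grimme, the computed value is a barrier of 21.2 kcal/mol at ωB97M-V/def2-TZVP//B3LYP-D3(BJ)/def2-SVP in the gas phase, in free energy (low modes after Grimme, 1 atm), above the separated molecules. A change of standard state then gives a barrier of 18.7 kcal/mol at ωB97M-V/def2-TZVP//B3LYP-D3(BJ)/def2-SVP in the gas phase, in free energy (harmonic, 1 M), above the separated molecules. The same standard state with the Grimme treatment of the low modes gives a barrier of 19.3 kcal/mol at ωB97M-V/def2-TZVP//B3LYP-D3(BJ)/def2-SVP in the gas phase, in free energy (low modes after Grimme, 1 M), above the separated molecules.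

A second starting point remains to be placed. How far apart do the two starting points lie? Counted from the complex of the two partners the barrier in electronic energy at B3LYP-D3(BJ)/def2-SVP in the gas phase is 13.5 kcal/mol higher than counted from the separated molecules. Keep basis-set superposition in mind: with a double-zeta basis, partners that sit close use each other's basis functions, so the complex and the saddle point both come out a few kcal/mol too low relative to the separated molecules. The second starting point has its own set of values. The calculation arrives there at a barrier of 17.3 kcal/mol at ωB97M-V/def2-TZVP//B3LYP-D3(BJ)/def2-SVP in the gas phase, in electronic energy, above the complex of the two partners. The free-energy entry from this zero is a barrier of 19.8 kcal/mol at ωB97M-V/def2-TZVP//B3LYP-D3(BJ)/def2-SVP in the gas phase, in free energy (harmonic, 1 atm), above the complex of the two partners. Its partner in the other standard state is a barrier of 19.8 kcal/mol at ωB97M-V/def2-TZVP//B3LYP-D3(BJ)/def2-SVP in the gas phase, in free energy (harmonic, 1 M), above the complex of the two partners.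

What remains is where the step leads. The path ends at a reaction energy of -32.2 kcal/mol at ωB97M-V/def2-TZVP//B3LYP-D3(BJ)/def2-SVP in the gas phase, in electronic energy, between the minima at the two ends of the path. The geometry level gives a reaction energy of -25.8 kcal/mol at B3LYP-D3(BJ)/def2-SVP in the gas phase, in electronic energy, between the minima at the two ends of the path.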